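`c1ccc([N+:1]([BH3-:3])=[CH2:5])cc1`

Three groups sit on the nitrogen N1 as drawn: a phenyl ring, the boron B3 with its three hydrogens, and the methylene carbon C5, joined to N1 by a double bond. N1 carries the formal positive charge and B3 the formal negative one. The drawn step is `c1ccc([N+:1]([BH3-:3])=[CH2:5])cc1>>c1ccc([N:1]([BH2:3])[CH3:5])cc1`. The step drawn here, read from left to right, is a hydride shift from boron to carbon in the Lewis adduct of a borane and an imine. The step starts from the Lewis adduct of the borane and the imine, and the B-N bond stays; this calculation treats that adduct alone, in the gas phase. H3 is one of the three hydrogens on B3. As drawn, B3-H3 breaks, H3-C5 forms, and C5-N1 drops to a single bond, while the phenyl ring stays on N1.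

The forecaster reasoned that the borate hydride and the iminium carbon stood adjacent as a strong donor and a strong acceptor. It reasoned that the hydride was very mobile and that only a modest reorganization would be needed, so it expected a low to moderate barrier. The forecaster argued that the neutral product would shed the charge separation of the reactant and trade a weak borate hydride for a stable carbon-hydrogen bond and a boron-nitrogen double bond. The forecaster expected a strongly downhill step because a charge-separated reactant would find no solvent stabilization.

How high is the saddle point, then? For what follows, unless something else is named, an energy here is an electronic energy at ωB97M-V/def2-TZVP on geometries from B3LYP-D3(BJ)/def2-SVP in the gas phase, and a barrier is counted from the reactant at its lowest located minimum. The calculation finds a barrier of 26.8 kcal/mol in electronic energy above the reactant at its lowest located minimum at ωB97M-V/def2-TZVP//B3LYP-D3(BJ)/def2-SVP in the gas phase. The blind forecast of 14.0 kcal/mol for the barrier in electronic energy above the reactant at its lowest located minimum at ωB97M-V/def2-TZVP//B3LYP-D3(BJ)/def2-SVP in the gas phase was 12.8 kcal/mol too low.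

The same saddle point can be counted from a second place. From the reactant end of the path, the calculation has a barrier of 26.8 kcal/mol in electronic energy above the minimum at the reactant end of the path at ωB97M-V/def2-TZVP//B3LYP-D3(BJ)/def2-SVP in the gas phase.

Next comes the method, with the geometries kept as they are. The barrier in electronic energy above the reactant at its lowest located minimum in the gas phase, always with the saddle point and the minima on both sides as optimised at B3LYP-D3(BJ)/def2-SVP, comes to 26.8 kcal/mol at B3LYP-D3(BJ)/def2-SVP, 27.0 kcal/mol at B3LYP/6-31G(d), 27.3 kcal/mol at B3LYP-D3(BJ)/6-31G(d), 26.8 kcal/mol at ωB97X-D/6-311+G(d,p) and 26.8 kcal/mol at ωB97M-V/def2-TZVP. Against the geometry's own level, going from B3LYP-D3(BJ)/def2-SVP to B3LYP/6-31G(d)//B3LYP-D3(BJ)/def2-SVP, in electronic energy in the gas phase, moves the barrier, counted from the reactant at its lowest located minimum, by 0.2 kcal/mol, which counts as about the same. In the same way, going from B3LYP-D3(BJ)/def2-SVP to B3LYP-D3(BJ)/6-31G(d)//B3LYP-D3(BJ)/def2-SVP, in electronic energy in the gas phase, moves the barrier, counted from the reactant at its lowest located minimum, by 0.5 kcal/mol, which counts as about the same. The third comparison is that going from B3LYP-D3(BJ)/def2-SVP to ωB97X-D/6-311+G(d,p)//B3LYP-D3(BJ)/def2-SVP, in electronic energy in the gas phase, moves the barrier, counted from the reactant at its lowest located minimum, by 0.0 kcal/mol, which counts as about the same.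

Two continuum treatments of each of two solvents remain. For the first solvent, going from the gas phase to a conductor-like polarizable continuum model of acetonitrile at B3LYP-D3(BJ)/def2-SVP, in electronic energy, raises the barrier, counted from the reactant at its lowest located minimum, by 3.1 kcal/mol. Beside it, going from the gas phase to the SMD (solvation model based on density) continuum model of acetonitrile at B3LYP-D3(BJ)/def2-SVP, in electronic energy, raises the barrier, counted from the reactant at its lowest located minimum, by 3.5 kcal/mol. Turning to the second solvent, going from the gas phase to a conductor-like polarizable continuum model of toluene at B3LYP-D3(BJ)/def2-SVP, in electronic energy, raises the barrier, counted from the reactant at its lowest located minimum, by 1.6 kcal/mol. Its companion treatment adds that going from the gas phase to the SMD (solvation model based on density) continuum model of toluene at B3LYP-D3(BJ)/def2-SVP, in electronic energy, raises the barrier, counted from the reactant at its lowest located minimum, by 1.7 kcal/mol.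

Where does the step lead? The path ends with a reaction energy in electronic energy between the minima at the two ends of the path at ωB97M-V/def2-TZVP//B3LYP-D3(BJ)/def2-SVP in the gas phase that comes to -32.0 kcal/mol. The geometry's own method yields a reaction energy in electronic energy between the minima at the two ends of the path at B3LYP-D3(BJ)/def2-SVP in the gas phase that comes to -31.8 kcal/mol. The two sides show a reaction energy in electronic energy between the separate, relaxed molecules of the two sides at ωB97M-V/def2-TZVP//B3LYP-D3(BJ)/def2-SVP in the gas phase that comes to -32.0 kcal/mol. The blind forecast of -30.0 kcal/mol for the reaction energy in electronic energy between the separate, relaxed molecules of the two sides at ωB97M-V/def2-TZVP//B3LYP-D3(BJ)/def2-SVP in the gas phase was 2.0 kcal/mol too high, which counts as a hit.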